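`[Ru:3]<-1(=[CH:4]C)([Cl])(<-[CH2:2]=[CH:1]1Cn1c(C)cs/c1=N\N=C\c1sc(cc1)[N+](=O)[O-])([Cl])<-[C]1N(c2c(cc(C)cc2C)C)C=CN1c1c(C)cc(cc1C)C`

A: Next to the metal sit an ethylidene, joined through C4, and a terminal alkene, held side-on through C1 and C2. Here is the step: `[Ru:3]<-1(=[CH:4]C)([Cl])(<-[CH2:2]=[CH:1]1Cn1c(C)cs/c1=N\N=C\c1sc(cc1)[N+](=O)[O-])([Cl])<-[C]1N(c2c(cc(C)cc2C)C)C=CN1c1c(C)cc(cc1C)C>>[Ru:3]1([Cl])([C@@H:1](Cn2/c(scc2C)=N/N=C/c2sc([N+]([O-])=O)cc2)[CH2:2][C@@H:4]1C)(<-[C]1N(C=CN1c1c(C)cc(cc1C)C)c1c(cc(cc1C)C)C)[Cl]`.

B: In the starting complex Ru3 holds a dimesityl imidazolylidene carbene and two chloride ligands. An arrow shows a ligand atom that lends electrons to the metal, and arrows from neighbouring carbons stand together for one side-on hold.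

A: C4 carries a methyl group and one hydrogen, and C2 is a terminal methylene. C1 carries a methylene that leads to the ring nitrogen of a methylthiazoline, and the azine chain on that ring ends in a nitrothiophene.

B: What happens here is the closure of a four-membered ring from a ruthenium carbene and a bound alkene.

A: Which atoms move?

B: As drawn, C4-C2 forms; the side-on hold of the alkene gives way to a bond from C1 to Ru3. In the end drawing, Ru3, C1, C2 and C4 make up the new ring. C1 keeps its side chain, C4 keeps its methyl group, and each of these carbons has a defined configuration. The chlorides and the carbene ligand stay on Ru3, and the nitrothiophene end keeps all its bonds.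

A: What spin state do we take?

B: The complex was computed as a singlet throughout.

A: What about C2 and the metal once the ring is made?

B: It is not drawn, but at the end C2 is in contact with Ru3.

A: Let us walk through the shapes, then.

B: Behind the structures and energies stands OrbMol v2, which is a neural network potential; OrbMol v2 imitates ωB97M-V/def2-TZVPD, and a small network taught at this level on similar steps corrected geometries and energies alike.

A: How far along is the new bond at the top?

B: At the top of the barrier C4-C2 is 2.13 Å, in the final form 1.60 Å.

A: And the old alkene bond?

B: C1-C2 is 1.41 Å at the top of the barrier, against 1.36 Å in the starting form and 1.58 Å in the final form.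

A: What happens between the metal and C4?

B: At the top of the barrier Ru3-C4 is 1.85 Å; it is 1.82 Å in the starting form and 1.95 Å in the final form.

A: And between the metal and the alkene carbons?

B: Ru3-C1 is 2.11 Å at the top of the barrier and 1.94 Å in the final form. Ru3-C2 is 2.27 Å at the top of the barrier and 2.20 Å in the final form.

A: What does the angle at the metal do along the way?

B: The angle C4-Ru3-C1 is 109° in the starting form, 98° at the top of the barrier and 89° in the final form.

A: Now the energies.

B: The zero is the first minimum, with gas-phase electronic energy. The step crosses a 1.7 kcal/mol barrier. The path began from a single initial conformer.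

A: Where does the ring sit against the start?

B: The end lies 4.6 kcal/mol below the start. Zero-point energy is left out of the electronic energies.

A: How firm is that barrier?

B: In one direction, forward or back, the barrier lies near the method's error.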